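`[BH3-:9][NH3+:7].c1ccc(/[N:5]=[CH:4]/c2ccco2)cc1`

Note to self: start at the reacting atoms. In the imine, C4 carries one hydrogen and a furan ring, joined through the ring carbon next to the ring oxygen; N5 carries a phenyl ring and no hydrogen, and C4-N5 is the double bond. In the other molecule, B9 and N7 are bonded to each other, B9 with three hydrogens and a formal minus charge, N7 with three hydrogens and a formal plus charge. The furan ring has five atoms, one of them oxygen. The reaction as drawn: `[BH3-:9][NH3+:7].c1ccc(/[N:5]=[CH:4]/c2ccco2)cc1>>[BH2:9][NH2:7].c1ccc([NH:5][CH2:4]c2ccco2)cc1`. As drawn, from left to right, this step is a transfer of two hydrogens from an amine borane to an imine. Of the hydrogens on boron, the one to watch is H9; of those on the nitrogen next to it, the one to watch is H7. H9 passes from B9 to C4: B9-H9 breaks and H9-C4 forms. H7 passes from N7 to N5: H7-N7 breaks and H7-N5 forms. C4-N5 drops to a single bond. In the product on the imine side, C4 has two hydrogens, the furan ring and N5, while N5 has the former H7, the phenyl ring and C4. In the other product, B9 and N7 have two hydrogens each and no formal charge. Barriers are told in electronic energy, at B3LYP-D3(BJ)/def2-SVP; as its zero a barrier has the separated molecules; a solvent model enters by single points alone, on the geometries optimised in the gas phase. This step's barrier stands at 5.8 kcal/mol in the gas phase and at 15.1 kcal/mol in a conductor-like polarizable continuum model of acetonitrile; that makes a shift of +9.3 kcal/mol. Taking the 117 counted steps of the class together, the barrier shifts by a median of +9.4 kcal/mol, in eight of ten steps by +6.9 kcal/mol to +11.1 kcal/mol; this step is one of the counted; it lies within that span. Should a further step of the class come up, to get the barrier in the conductor-like model of acetonitrile, add 9.4 kcal/mol to the one in the gas phase; the margin on that is 2.5 kcal/mol, the farthest that the span runs from its median; the margin is on the shift alone, not on how true the continuum model is. This step's barrier by the rule is 5.8 kcal/mol plus 9.4 kcal/mol, which is 15.2 kcal/mol; the barrier computed in the conductor-like model of acetonitrile is 15.1 kcal/mol, and that leaves 0.1 kcal/mol, inside the margin; without the 9.4 kcal/mol of the rule the gap is 9.3 kcal/mol.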